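On seeing `O=[C:6]1[CH2:7][C@H:2](c2ccc(C(F)(F)F)cc2)[O:1]1`, the forecaster thought of a four-membered ring that should come apart into two pieces. The lactone ring holds O1, C2, C7 and C6. The aryl group with its trifluoromethyl group stands on C2, and C6 bears the outer oxygen. The products are `O=[C:6]=[O:1]` and `[CH2:7]=[CH:2]c1ccc(C(F)(F)F)cc1`. C7-C6 breaks and C2-O1 breaks. C7-C2 rises to a double bond, and O1-C6 rises to a double bond as well.

Which of the two breaking bonds would be stretched further at the saddle point? The forecaster judged the carbon-oxygen bond to be the weaker and the more polar of the two. It reasoned that the aryl group on C2 could take up positive charge there, while the departing oxygen would carry negative charge. The forecaster therefore expected C2-O1 to be quite long at the transition state, and it expected C7-C6 to be stretched to a lesser degree.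

How high would the barrier be? The forecaster thought that the trifluoromethyl group would pull electron density away from the benzylic position and so should work against the charge separation. It reasoned that this should push the barrier upward, while the aryl ring would still help. The forecaster also assumed that the release of a very stable small molecule would keep the climb within the range of a thermal fragmentation.

Where on the path would the saddle point lie? The forecaster argued that both bonds should be stretched before the new double bonds could win much strength. It expected the aryl group to spread the developing charge, and so it guessed a place midway.

Now to the optimised structures, beginning with the carbon-carbon bond. The ring starts with C7-C6 measuring 1.53 Å at the reactant end of the path, and the saddle point has C7-C6 measuring 1.73 Å at the transition state. The forecast of 1.95 Å for C7-C6 is 0.22 Å longer than the calculated value.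

The carbon-oxygen bond comes next. The calculation finds C2-O1 measuring 1.46 Å at the reactant end of the path and then C2-O1 measuring 2.22 Å at the transition state. For this distance, the forecast of 2.15 Å for C2-O1 is 0.07 Å shorter than the calculated value and counts as a hit.

What does the climb cost? A word on conventions: barriers are counted from the minimum at the reactant end of the path; unless something else is named they are given in electronic energy, in the gas phase, at B3LYP-D3(BJ)/def2-TZVP//B3LYP-D3(BJ)/def2-SVP. The fragmentation has a barrier of 30.1 kcal/mol in electronic energy above the minimum at the reactant end of the path at B3LYP-D3(BJ)/def2-TZVP//B3LYP-D3(BJ)/def2-SVP in the gas phase. On the height of the climb, the blind forecast of 37.0 kcal/mol for the barrier in electronic energy above the minimum at the reactant end of the path at B3LYP-D3(BJ)/def2-TZVP//B3LYP-D3(BJ)/def2-SVP in the gas phase lies 6.9 kcal/mol over the calculated value. Across the whole step the computed result is a -20.4 kcal/mol reaction energy in electronic energy between the minima at the two ends of the path at B3LYP-D3(BJ)/def2-TZVP//B3LYP-D3(BJ)/def2-SVP in the gas phase.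

How far have the bonds come at the saddle point? Here the charges are IAO charges and the bond orders are of Wiberg's kind, in the IAO basis, at B3LYP-D3(BJ)/def2-SVP. By that count C2-O1 stands at 81% of its change in bond order at the transition state, whereas C7-C6 stands at 35% of its change in bond order. Over the pair, the two breaking bonds have made 58% of their change in bond order on average. As to the place of the saddle point on the path, the blind forecast that the transition state would be central holds: the transition state is central. B3LYP-D3(BJ)/def2-TZVP puts this step's barrier too low: on the same geometries ωB97M-V/def2-TZVP gives 40.7 kcal/mol. On the same geometries ωB97M-V/def2-TZVP puts this step's reaction energy about 7 kcal/mol higher than B3LYP-D3(BJ)/def2-TZVP does, which would make it about -13 kcal/mol.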